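`CNC(C)[CH:2]=[O:3].[H][H]`

With C2-Ha and O3-Hb to be made, Hb-Ha to be broken and C2-O3 to lose its double bond in `CNC(C)[CH:2]=[O:3].[H][H]>>CNC(C)[CH2:2][OH:3]`, what should I allow for when a barrier for this step comes from one kind of calculation and not from another?

The class of this step gathers steps that start from two molecules, drawn from a public data set and recomputed alike, in each of which, as here, a carbon-hydrogen bond forms, a hydrogen-oxygen bond forms, a hydrogen-hydrogen bond breaks and a carbon-oxygen double bond becomes a single bond. For the class it counts which bonds change and which of them share an atom, nothing else in the molecules; no member has more than 9 non-hydrogen atoms.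

Let us start with the molecules themselves. The aldehyde `CNC(C)[CH:2]=[O:3]` has its carbonyl carbon at C2, which carries one hydrogen, a double bond to O3 and a single bond to a neighbouring carbon. That neighbour bears a methyl group, a hydrogen and the nitrogen of a methylamino group, and this nitrogen holds one hydrogen of its own. O3 is bonded to C2 alone. The partner is dihydrogen, Hb and Ha joined to each other. Hb-Ha breaks, C2-Ha and O3-Hb form as new bonds, and C2-O3 drops to a single bond. At the saddle point the reacting atoms C2, O3, Hb and Ha form a ring of four atoms. In the product, `CNC(C)[CH2:2][OH:3]`, C2 bears two hydrogens, one of them Ha, and O3 bears Hb as a hydroxyl group. The molecule is now an amino alcohol.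

Electronic energies in the gas phase, barriers from the separated molecules; both levels on geometries from B3LYP-D3(BJ)/def2-SVP. This step's barrier reads 66.2 kcal/mol at B3LYP-D3(BJ)/def2-SVP and 67.3 kcal/mol at ωB97M-V/def2-TZVP, a move by +1.1 kcal/mol. Over 44 steps of the class, computed alike, that change has a median of +2.1 kcal/mol; its middle eight tenths run from +0.9 kcal/mol to +3.1 kcal/mol: this step lies inside that span. The barrier at ωB97M-V/def2-TZVP of a next step computed alike is estimated by its barrier at B3LYP-D3(BJ)/def2-SVP with the class's median added, give or take 1.2 kcal/mol: the sum lay that near in eight of ten or more of the steps counted. With nothing added this step's barriers at B3LYP-D3(BJ)/def2-SVP and at ωB97M-V/def2-TZVP lie 1.1 kcal/mol apart; once the median is added the distance is 1.0 kcal/mol (the sum: 68.3 kcal/mol): within the allowance. This step is one of the 44 steps counted.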